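Look at the structures as drawn, and you can see which groups flank the reacting atoms: `C1(/S/C(N(C1=O)C)=N/c1cc(ccc1)C(=O)O)=C/c1c(OC)[c:7]c(OC[CH:5]=[CH2:6])c(c1)Cl>>c1(cc(c(OC)[c:7]2c1OC[CH:5][CH2:6]2)/C=C1\S/C(N(C1=O)C)=N/c1cccc(c1)C(=O)O)Cl`. On the benzene ring, C7 carries the radical, with the methoxy-bearing carbon on one side and the carbon bearing the allyloxy oxygen on the other. C5 and C6 make up the double bond of that allyl group, and C6 is its terminal methylene end. What has to change? C6-C7 forms, and C6-C5 becomes single. The product has its radical at C5. What happens here is an attack of an aryl radical on an allyl group that closes a six-membered ring.

The forecaster reasoned that trading a highly reactive aryl radical and a weak pi bond for a strong carbon-carbon sigma bond would point to an early transition state. The tether through oxygen should add to the barrier, but the forecaster judged the addition itself to be intrinsically easy. The forecaster concluded that an early transition state should leave the forming C6-C7 bond short of full bonding.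

So how long is that bond at the saddle point? The computation finds a C6-C7 distance of 2.35 Å in the transition state, beside a C6-C5 distance of 1.34 Å at the transition state. The guess of 2.31 Å for C6-C7 lay 0.04 Å too short. What do the two other pictures show? You can set C6-C5 at 1.32 Å at the path's start beside C6-C5 measuring 1.48 Å at the path's end and C6-C7 at 1.51 Å at the path's end.

How high does the barrier lie? Energies are gas-phase electronic energy, counted from the reactant-side minimum. The neural network potential OrbMol v2 provided both energies and geometries. For this closure you get a barrier that comes to 4.3 kcal/mol. The blind guess of 8.0 kcal/mol for the barrier came out 3.7 kcal/mol too high. On the energy side of the whole step, you find a reaction energy that comes to -40.7 kcal/mol from start to end of the path. The path started from a single initial conformer. The potential mimics ωB97M-V with def2-TZVPD.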